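Across `[CH:5]#[N+:4][CH2-:9].CN(C)/[CH:7]=[CH:8]/C#N>>CN(C)[C@H:7]1[CH:5]=[N:4][CH2:9][C@@H:8]1C#N`, two bonds have to form, C5-C7 and C9-C8, and C7-C8 drops to a single bond. As drawn, from left to right, this step is a 1,3-dipolar cycloaddition of a nitrile ylide to an alkene. The left side holds two molecules. The nitrile ylide `[CH:5]#[N+:4][CH2-:9]` is a chain of three heavy atoms: C5 carries one hydrogen and is triply bonded to N4, which bears a formal positive charge, and N4 is singly bonded to C9, a methylene end with a formal negative charge. The alkene `CN(C)/[CH:7]=[CH:8]/C#N` has one hydrogen on each of its two double-bonded carbons, a dimethylamino group on C7 and a cyano group on C8, and these two groups stand trans as drawn. The ylide's C5 end thus meets the carbon bearing the dimethylamino group, and its C9 end meets the carbon bearing the cyano group. The right side holds one neutral molecule, the cyclic imine `CN(C)[C@H:7]1[CH:5]=[N:4][CH2:9][C@@H:8]1C#N`. Its five-membered ring contains four carbon atoms and one nitrogen atom. In this product, C5 and N4 are joined by a double bond, and N4 and C9 are both formally neutral. C7 and C8 are stereocentres as drawn. Both levels are run on one set of geometries, from B3LYP-D3(BJ)/def2-SVP; the comparison is of electronic energies in the gas phase; each reaction energy is taken between the separate, relaxed molecules of the two sides. At B3LYP-D3(BJ)/def2-SVP this step's reaction energy is -55.8 kcal/mol; at B3LYP-D3(BJ)/def2-TZVP it is -52.1 kcal/mol, a shift of +3.7 kcal/mol. In this class, with 262 steps counted, the median shift is +4.9 kcal/mol and eight of ten fall between +4.1 kcal/mol and +5.8 kcal/mol; among those counted, this step lies under that span. For a further step in this class, add 4.9 kcal/mol to its reaction energy at B3LYP-D3(BJ)/def2-SVP to estimate the one at B3LYP-D3(BJ)/def2-TZVP; the margin is 0.9 kcal/mol, that span's farthest reach from its median; that margin is on the change of level alone. This step by the rule: -55.8 kcal/mol plus 4.9 kcal/mol comes to -50.9 kcal/mol, where B3LYP-D3(BJ)/def2-TZVP gives -52.1 kcal/mol; 1.2 kcal/mol apart, outside the margin. On the same geometries the more reliable ωB97M-V/def2-TZVP gives this step a reaction energy of -64.8 kcal/mol.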